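`Oc1c2c(nc(N3CCCC3)c(F)c2)[n:2]cc1CNc1ccccc1.[Br:4][CH2:1]C=C`

Two bonds concern us on this board, N2-C1 and C1-Br4, in `Oc1c2c(nc(N3CCCC3)c(F)c2)[n:2]cc1CNc1ccccc1.[Br:4][CH2:1]C=C>>C1CCN(c2c(cc3c(c(c[n+:2]([CH2:1]C=C)c3n2)CNc2ccccc2)O)F)C1.[Br-:4]`: N2-C1 forms and C1-Br4 breaks. The substrate is built from two fused six-membered rings, each holding one ring nitrogen. In the reactants, C1 is the methylene carbon of the allyl bromide, bonded to Br4, and N2 carries no formal charge. In the products, N2 bears a formal positive charge and Br4 stands alone as bromide. The hydroxyl group, the fluorine, the pyrrolidine ring and the side chain with its phenyl-bearing amine appear unchanged on both sides.

The change drawn is a halide displacement at carbon by the ring nitrogen of a pyridine-type heteroarene.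

How high does the saddle point of this step lie? Does that height keep its value when we change the kind of energy? And what becomes of it when we move the zero?

To put a number on it, we fix our convention: values are gas-phase electronic energy, measured from the separate molecules, unless noted. The neural network potential OrbMol v2 yielded both geometries and energies.

For our step, the calculation gives a barrier that comes to 18.0 kcal/mol above the isolated molecules, in electronic energy. The path started from one starting conformer.

Now we leave the bare electronic energy and turn to free energy. The treatment of low modes after Grimme places the entropy of each vibration between that of a harmonic oscillator and that of a free rotor, closer to the rotor the softer the vibration, while zero-point energy and enthalpy stay harmonic. With that treatment, the barrier from the separate molecules goes up by 14.0 kcal/mol as free energy (low modes treated after Grimme, 1 atm and 298 K) is used instead of electronic energy. The saddle point of our step then stands at a barrier that comes to 32.0 kcal/mol above the separated molecules, in free energy.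

Do we count from the separated molecules, or from the two partners in contact? The electronic barrier is 8.5 kcal/mol higher from the complex of the two partners than from the separate molecules. With the second zero, the calculation places the saddle point at a barrier that comes to 26.5 kcal/mol above the complex of the two partners, in electronic energy. Turning to free energy with that same zero, we have a barrier that comes to 27.1 kcal/mol above the complex of the two partners, in free energy. The potential was built to copy ωB97M-V in def2-TZVPD.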